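Notes to self on the fragmentation `C[C:4]1([CH:9](O)[OH:1])[CH:3]2C[C:8]21C>>C[C:4]1=[CH:3]C[CH:8]1C.O[CH:9]=[O:1]`. The forecaster's first thought was that this should run like a hydrogen shift around a ring, with a ring bond of the bicycle expected to take the part of an alkene. What the drawing says: the reactant `C[C:8]12C[CH:3]1[C:4]2(C)[CH:9](O)[OH:1]` carries a carbon with two hydroxyl groups, C9, on C4. H1 leaves O1 and goes to C8. C8-H1 forms, O1-H1 breaks, C4-C9 breaks, C8-C3 breaks. In the drawn products C9-O1 rises to a double bond and C4-C3 rises to a double bond. The reacting atoms form a ring of six atoms at the saddle point. Out come `CC1=CCC1C` and `O=CO`.

The forecaster reasoned that C8-C3 is a weak bond with exposed electrons, so that C8 should pick up H1 easily. It reasoned that opening the bicycle and making a carbonyl group should release much energy, so that no bond would need to be far advanced at the top. The forecaster thought that the second hydroxyl group on C9 should help the growing carbonyl group and bring the barrier down further. A moderate barrier was therefore expected, below what ordinary cases of this reaction type would need. For the geometry, C8-C3 was expected to be stretched but not severed, and H1 was expected to sit still closer to O1 than to C8. The forecaster judged that the driving force and the reorganisation of several bonds at once would balance, and it guessed a central transition state.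

Now the computed structure, geometry before energy. O1-H1 starts from an O1-H1 distance of 0.97 Å at the reactant end of the path, and the optimised saddle point has an O1-H1 distance of 1.64 Å at the transition state. On this hydrogen, the forecast of 1.25 Å for O1-H1 came out 0.39 Å too short. The receiving end shows a C8-H1 distance of 1.16 Å. The ring bond goes from a C8-C3 distance of 1.50 Å at the reactant end of the path to a C8-C3 distance of 1.84 Å at the transition state. The forecast of 1.98 Å for C8-C3 came out 0.14 Å too long, which counts as a hit. The bond to C9 stands at a C4-C9 distance of 1.73 Å.

The vibration along the path has a single imaginary frequency of 577i cm-1, and within it O1-H1 makes up 54% of the stretching of the four forming and breaking bonds in the imaginary mode.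

Convention for the energies: barriers are counted from the minimum at the reactant end of the path; unless something else is named they are given in electronic energy, in the gas phase, at ωB97M-V/def2-TZVP//B3LYP-D3(BJ)/def2-SVP. The reaction comes with a reaction energy of -20.3 kcal/mol in electronic energy between the minima at the two ends of the path at ωB97M-V/def2-TZVP//B3LYP-D3(BJ)/def2-SVP in the gas phase. The climb comes out as a barrier of 41.6 kcal/mol in electronic energy above the minimum at the reactant end of the path at ωB97M-V/def2-TZVP//B3LYP-D3(BJ)/def2-SVP in the gas phase. For my calibration, the blind forecast of 28.0 kcal/mol for the barrier in electronic energy above the minimum at the reactant end of the path at ωB97M-V/def2-TZVP//B3LYP-D3(BJ)/def2-SVP in the gas phase came out 13.6 kcal/mol too low.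

How far has each bond come at the top? One definition beforehand: by bond order is meant the Wiberg bond order in the IAO basis, by charge the IAO charge, at B3LYP-D3(BJ)/def2-SVP. For the hydrogen transfer, O1-H1 has made 81% of its change in bond order at the transition state, and C8-H1 has made 78% of its change in bond order. For the carbon skeleton, C8-C3 has made 62% of its change in bond order, and C4-C9 has made 28% of its change in bond order. Along the path C8-C3 changes before C4-C9. On average the four forming and breaking bonds stand at 62% of their change in bond order at the transition state. Regarding where the top sits on the path, the blind forecast that the transition state would be central does not hold: the saddle point is late.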